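Start with what the forecaster could see, and what it could not. It had the drawn structures, the bond that forms, the level and the medium. It had no number from the calculation, neither an energy nor a distance.

Here is what lay in front of it: `Fc1cc[c:6]([N:8]=[N+:5]=[N-:9])[n:2]n1>>Fc1cc[c:6]2[n:8][n:5][n:9][n:2]2n1`. 

As drawn, from left to right, this step is an azide-tetrazole ring closure.

What can you read off the drawing? The azide group sits on C6 through N8, N5 is its central nitrogen and N9 its terminal one. N2 is the ring nitrogen next to C6. The ring of the reactant is six-membered, with two adjacent nitrogens, and a fluorine sits on the carbon beside the second of them. N2-N9 forms, so the azide chain closes back onto the ring. The product carries a five-membered ring of one carbon and four nitrogens, fused to the six-membered one.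

So how high is the climb, and what does the saddle point look like? The forecaster pictured the azide bending until N9 swung onto N2. It reasoned that the lone pair on N2 would be the nucleophilic partner. It thought the second ring nitrogen and the fluorine would draw density from the ring, and that this should make N2 a weaker donor and raise the barrier. The forecaster expected the closure to run downhill. The forecaster reasoned that a downhill closure would pull the transition state toward the reactant side. It argued that two nitrogens with repelling lone pairs and an azide that must bend would push the other way, and that the forming distance would stay long. The forecaster concluded that the transition state would be central. It also guessed a figure for the barrier and a figure for the N2-N9 distance.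

Now to the calculation. The level is ωB97M-V/def2-TZVP//B3LYP-D3(BJ)/def2-SVP in the gas phase and the energies are given in electronic energy, unless something else is named; a barrier is counted from the reactant at its lowest located minimum. How high is the climb? The calculation gives a barrier of 19.6 kcal/mol in electronic energy above the reactant at its lowest located minimum at ωB97M-V/def2-TZVP//B3LYP-D3(BJ)/def2-SVP in the gas phase. The blind forecast of 20.0 kcal/mol for the barrier in electronic energy above the reactant at its lowest located minimum at ωB97M-V/def2-TZVP//B3LYP-D3(BJ)/def2-SVP in the gas phase was 0.4 kcal/mol too high, which counts as a hit. For the whole step you then have a reaction energy of -9.3 kcal/mol in electronic energy between the separate, relaxed molecules of the two sides at ωB97M-V/def2-TZVP//B3LYP-D3(BJ)/def2-SVP in the gas phase.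

What about the path itself? The saddle point has a single imaginary frequency of 244i cm-1, and the path runs in one stage. Take the forming bond next. The optimised structure has an N2-N9 distance of 2.06 Å at the transition state. The forecast of 2.00 Å for N2-N9 was 0.06 Å too short, which counts as a hit. For comparison, the closed ring carries an N2-N9 distance of 1.34 Å at the product end of the path.

How far have the bonds come? By bond order is meant the Wiberg bond order in the IAO basis, by charge the IAO charge, at B3LYP-D3(BJ)/def2-SVP. The forming bond carries a bond order of 0.38 for N2-N9 at the transition state. N2-N9 has made 29% of its change in bond order. Around C6 and along the azide you find a bond order of 1.19 for C6-N8, a bond order of 2.17 for N5-N9 and a bond order of 1.39 for C6-N2.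

Where on the path does that put the saddle point? The blind forecast that the transition state would be central does not hold: this is an early transition state.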